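Begin with the reactant `C[C@@H]1[C@@H](C(=O)N(C)C)[C@@:6]2(C)[N:5]=[N:4][C@@H:8]1[N:9]=[N:2]2` and look at its two bridgehead carbons. C6 carries a methyl group, and the ring carbon beside it carries the dimethylamide group. C8 carries a hydrogen, and the ring carbon beside it carries a methyl group. Now you can take in the whole step: `C[C@@H]1[C@@H](C(=O)N(C)C)[C@@:6]2(C)[N:5]=[N:4][C@@H:8]1[N:9]=[N:2]2>>C[C@@H]1[C@@H](C(=O)N(C)C)[C:6](C)=[N:5][N:4]=[CH:8]1.[N:9]#[N:2]`. The step drawn here, read from left to right, is a retro-Diels-Alder loss of dinitrogen from the bicyclic adduct of an azine and an alkene.

What has to change? Two bonds break, C6-N2 and N9-C8. C6-N5 rises to a double bond, C8-N4 rises to a double bond, N2-N9 rises to a triple bond, and N4-N5 drops to a single bond. N2 and N9 leave as dinitrogen. What remains is a six-membered ring.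

So how high is the barrier to all this? Is it one number or several? And what does that number depend on: the kind of energy, or the point you count from? Energies are given in electronic energy at ωB97M-V/def2-TZVP//B3LYP-D3(BJ)/def2-SVP in the gas phase, unless something else is named, and a barrier is counted from the reactant at its lowest located minimum.

Start with the bare electronic energy. The climb to the saddle point comes to a barrier of 12.5 kcal/mol in electronic energy above the reactant at its lowest located minimum at ωB97M-V/def2-TZVP//B3LYP-D3(BJ)/def2-SVP in the gas phase.

Now take the kinds of energy one at a time. What does zero-point energy do? Going from electronic energy to electronic energy with zero-point energy at B3LYP-D3(BJ)/def2-SVP in the gas phase lowers the barrier, counted from the reactant at its lowest located minimum, by 1.8 kcal/mol. The barrier then stands as a barrier of 10.7 kcal/mol in electronic energy with zero-point energy above the reactant at its lowest located minimum at ωB97M-V/def2-TZVP//B3LYP-D3(BJ)/def2-SVP in the gas phase. And enthalpy? Here you have a barrier of 11.0 kcal/mol in enthalpy above the reactant at its lowest located minimum at ωB97M-V/def2-TZVP//B3LYP-D3(BJ)/def2-SVP in the gas phase.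

Next comes the free energy of activation, which is the free-energy difference between the saddle point and the starting minimum, the quantity that enters the rate constant of a step. The calculation arrives at a barrier of 10.4 kcal/mol in free energy (harmonic, 1 atm) above the reactant at its lowest located minimum at ωB97M-V/def2-TZVP//B3LYP-D3(BJ)/def2-SVP in the gas phase. What about the low modes? With their treatment changed, you have a barrier of 10.4 kcal/mol in free energy (low modes after Grimme, 1 atm) above the reactant at its lowest located minimum at ωB97M-V/def2-TZVP//B3LYP-D3(BJ)/def2-SVP in the gas phase. And the standard state? Change it and you find a barrier of 10.4 kcal/mol in free energy (harmonic, 1 M) above the reactant at its lowest located minimum at ωB97M-V/def2-TZVP//B3LYP-D3(BJ)/def2-SVP in the gas phase, next to a barrier of 10.4 kcal/mol in free energy (low modes after Grimme, 1 M) above the reactant at its lowest located minimum at ωB97M-V/def2-TZVP//B3LYP-D3(BJ)/def2-SVP in the gas phase.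

Now the second question: where does the count begin? What about the minimum at the reactant end of the path? Counted from there, the step has a barrier of 12.5 kcal/mol in electronic energy above the minimum at the reactant end of the path at ωB97M-V/def2-TZVP//B3LYP-D3(BJ)/def2-SVP in the gas phase.

Finally, where does the step lead? It has a -37.7 kcal/mol reaction energy in electronic energy between the minima at the two ends of the path at B3LYP-D3(BJ)/def2-SVP in the gas phase. It also has a -40.4 kcal/mol reaction energy in electronic energy between the minima at the two ends of the path at ωB97M-V/def2-TZVP//B3LYP-D3(BJ)/def2-SVP in the gas phase.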